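`C[S:3][O:7][C@@H:9](c1ccc([N+](=O)[O-])cc1)[C:5]#[CH:1]`

A para-nitrophenyl ring, one hydrogen and an ethynyl group stand on C9 in `C[S:3][O:7][C@@H:9](c1ccc([N+](=O)[O-])cc1)[C:5]#[CH:1]>>C[S@:3]([CH:1]=[C:5]=[CH:9]c1ccc([N+](=O)[O-])cc1)=[O:7]`, and a methyl group stands on S3. As drawn, from left to right, this step is a [2,3]-sigmatropic rearrangement of a propargylic sulfenate to an allenyl sulfoxide.

What is the molecule on the left? It is the sulfenate, and O7 bridges S3 and C9 through two single bonds. The ethynyl group consists of C5 and C1: C5 is bonded to C9, and C1, at the end of the chain, bears one hydrogen. The drawing specifies the configuration at C9.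

What is the molecule on the right? It is the allenyl sulfoxide, with C1, C5 and C9 as one unbranched chain of three carbons. C5, at the centre of that chain, bears no hydrogen, and C1 and C9 bear one each. S3 stands on C1, with O7 as its oxygen, and the aryl ring stands on C9. The drawing specifies the configuration at S3.

Which bonds are new on the product side, and which are gone? C1-S3 forms, between the end carbon of the chain and the sulfur. C9-O7 breaks, between the carbon that bears the aryl ring and the oxygen.

Which bonds keep their two atoms and differ in drawn order? C1-C5 is a triple bond on the left and a double bond on the right. C5-C9 is single on the left and double on the right. O7-S3 is single on the left and double on the right.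

What shape do the reacting atoms take at the transition state? They form a ring of five atoms: S3, O7, C9, C5 and C1.

Electronic energies in the gas phase are used throughout; both levels are run on one set of geometries, from B3LYP-D3(BJ)/def2-SVP; each reaction energy is taken between the reactant and the product, each at its lowest located minimum.

This step's reaction energy is 0.8 kcal/mol at B3LYP-D3(BJ)/def2-SVP and -5.9 kcal/mol at ωB97M-V/def2-TZVP, a shift of -6.7 kcal/mol; the two levels give the reaction energy opposite signs.

In this class, with 138 steps counted, the median shift is -7.8 kcal/mol, with eight of ten between -9.1 kcal/mol and -6.7 kcal/mol; among those counted, this step lies at the upper end of that span.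

As to a further step of the class, take 7.8 kcal/mol off its reaction energy at B3LYP-D3(BJ)/def2-SVP to estimate the one at ωB97M-V/def2-TZVP, with a margin of 1.3 kcal/mol, that span's farthest reach from its median; it is the shift's spread that the margin measures: how near either level comes to the true value is another matter.

Worked on this step, 0.8 kcal/mol less 7.8 kcal/mol makes -7.0 kcal/mol, against -5.9 kcal/mol at ωB97M-V/def2-TZVP, a gap of 1.1 kcal/mol, inside the margin; without the median shift the two values lie 6.7 kcal/mol apart.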